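`C[C@:5]1(c2ccccc2)[CH:6]=[CH:4][CH2:9][S:2]1(=O)=O>>C/[C:5](c1ccccc1)=[CH:6]\[CH:4]=[CH2:9].O=[S:2]=O`

`CC(C)C[C@@:5]1(C)[CH:6]=[CH:4][CH2:9][S:2]1(=O)=O>>CC(C)C/[C:5](C)=[CH:6]/[CH:4]=[CH2:9].O=[S:2]=O`

One class holds both reactions shown: taken from left to right as drawn, either one is a cheletropic loss of sulfur dioxide from a 3-sulfolene to a diene.

One group separates the two reactions: C5 bears a phenyl group in the phenyl member and an isobutyl group in the isobutyl member. The left-hand side of each reaction is one molecule, a five-membered ring of one sulfur atom and four carbon atoms. The ring runs from S2 through C5, C6, C4 and C9 back to S2, with a double bond between C6 and C4 and two oxygen atoms on S2. The right-hand side is two molecules: sulfur dioxide, which contains S2, and an open-chain diene with the carbon sequence C5, C6, C4, C9. In both members the same bonds change. C5-S2 and C9-S2 break, which leaves S2 bonded to oxygen alone. C5-C6 and C4-C9 each rise to a double bond, and C6-C4 drops to a single bond. On the left-hand side the changed group sits on C5, one of the two carbon atoms bonded to S2, and thus directly on an atom whose bonds change. On the right-hand side it sits on C5 at one end of the diene, on the C5-C6 double bond.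

Neither kind of energy has structures of its own: structures and harmonic frequencies are those of B3LYP-D3(BJ)/def2-SVP; for both members the reaction energy is taken between the separate, relaxed molecules of the two sides, right-hand side less left-hand side; a difference of 1.0 kcal/mol or less is too close to call; above that, the lower reaction energy is the more negative or less positive one; the reaction energies compared come from the single level B3LYP-D3(BJ)/def2-SVP, for the gas phase; in the free energies the temperature is 298.15 K and each molecule is an ideal gas at 1 atm; both reactions split one molecule into two; the entropy gained with the new free motion enters only the free energy, with a minus sign. The phenyl member has a reaction energy of 6.3 kcal/mol in electronic energy, the isobutyl member one of 9.6 kcal/mol: a difference of 3.3 kcal/mol, and the phenyl member lies lower. In free energy the reaction energy of the phenyl member is -10.9 kcal/mol and that of the isobutyl member -8.9 kcal/mol: the phenyl member is lower in reaction energy by 2.0 kcal/mol. The difference, the isobutyl member's reaction energy less the phenyl member's, is what a formal exchange would cost or give: the isobutyl member's reaction forwards together with the phenyl member's backwards. Between electronic energy and free energy the shifts in reaction energy are -17.2 kcal/mol for the phenyl member, -18.5 kcal/mol for the isobutyl member; that takes the difference from +3.3 kcal/mol to +2.0 kcal/mol: a change of 1.3 kcal/mol. For 406 counted pairs from 286 reactions of the class, one reaction energy shifts by 16.4 kcal/mol and a pair's difference by 0.5 kcal/mol (median sizes); in eight pairs out of ten the difference changes by 1.0 kcal/mol at most; a lower member can be named in electronic energy in 299 pairs: in free energy the same member is lower in 274, the other in none, and the call is too close in 25; this pair is one of the pairs counted for the class. Given a further pair from this class, the difference in electronic energy serves as the estimate in free energy, to within 1.0 kcal/mol eight times out of ten; in 274 of the 299 ranked pairs the lower member stays the same; single reaction energies are shifted at least twice as much, 16.4 kcal/mol against 0.5 kcal/mol in the median; the 1.0 kcal/mol reflects how the differences scatter, not how accurate the harmonic treatment is. Carried over unchanged, this pair's difference would be off by 1.3 kcal/mol, outside the 1.0 kcal/mol allowed; and the phenyl member keeps the lower reaction energy from electronic energy to free energy.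

How often such an estimate holds was counted on some computed cases of the class; for further cases it may hold less often.

The electronic reaction energies are better taken from ωB97M-V/def2-TZVP, which on the same geometries gives +14.4 kcal/mol for the phenyl member and +15.9 kcal/mol for the isobutyl member. In free energy, by the same corrections as above, they become -2.8 kcal/mol for the phenyl member and -2.6 kcal/mol for the isobutyl member, so there the two reaction energies are too close to rank.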